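Start with what the forecaster could see, and what not. It had the two drawn molecules, the product, the bonds that change, the level and the medium, and none of the calculation's numbers. You have the same drawings in front of you: `F/[CH:8]=[CH:4]/[CH:1]=[CH2:2].O=C[C:7](Br)=[CH2:6]>>O=C[C@@:7]1(Br)[C@H:8](F)[CH:4]=[CH:1][CH2:2][CH2:6]1`. To fix the names, partner A is `[CH2:2]=[CH:1]/[CH:4]=[CH:8]/F`, which bears C1, C2, C4 and C8, and partner B is `[CH2:6]=[C:7](Br)C=O`, which bears C6 and C7. Read the labels with me. C8 carries the fluorine and sits at one end of the four-carbon chain, and C2 is the methylene end at the other. In the other molecule C7 carries both the bromine and the aldehyde group, while C6 is a plain methylene end. C2-C6 forms and C8-C7 forms, so a six-membered carbon ring closes in the product.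

What did the forecaster make of that? The forecaster reasoned that C8-C7 joins the two substituted carbons and should therefore be the less developed of the new bonds. It expected C2-C6, between the two unsubstituted ends, to be markedly shorter. The forecaster thought that the aldehyde group would polarise its alkene toward C6 and that this would push C2-C6 further along. Bromine on C7 was expected to stretch C8-C7 further still. For the barrier, the forecaster argued that the aldehyde group should help, that fluorine would help only weakly, and that bringing two molecules together would add its own cost in free energy. With so uneven a pair of bonds, the forecaster judged that the transition state would be early.

Now to the optimised structure, whose reacting atoms form a ring of six atoms in the exo arrangement, with the aldehyde group s-cis to the C6-C7 double bond. How close have the unsubstituted ends come? The saddle point has a C2-C6 distance of 2.02 Å at the transition state. On this contact, the forecast of 2.12 Å for C2-C6 was 0.10 Å too long, which counts as a hit. And the substituted pair? There the geometry shows a C8-C7 distance of 2.72 Å. The forecast of 2.50 Å for C8-C7 was 0.22 Å too short.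

Lengths are one way to look at a bond, and bond orders are another. A word on conventions: the charges are IAO charges and the bond orders are of Wiberg's kind, in the IAO basis, at B3LYP-D3(BJ)/def2-SVP. Counted that way, C2-C6 has covered 48% of the way to its product bond order at the transition state, and C8-C7 has covered 16% of the way to its product bond order. You can also ask about the pair as a whole: on average the two forming bonds stand at 32% of their change in bond order. As to where the saddle point lies along the way, the blind forecast that the transition state would be early holds: the transition state is early.

How high is the climb? Before any energy, note the convention: the level is B3LYP-D3(BJ)/def2-TZVP//B3LYP-D3(BJ)/def2-SVP in the gas phase and the energies are given in free energy (harmonic, 1 atm), unless something else is named; a barrier is counted from the separated molecules. The calculation arrives at a barrier of 26.6 kcal/mol in free energy (harmonic, 1 atm) above the separated molecules at B3LYP-D3(BJ)/def2-TZVP//B3LYP-D3(BJ)/def2-SVP in the gas phase. For the height, the blind forecast of 26.0 kcal/mol for the barrier in free energy (harmonic, 1 atm) above the separated molecules at B3LYP-D3(BJ)/def2-TZVP//B3LYP-D3(BJ)/def2-SVP in the gas phase was 0.6 kcal/mol too low, which counts as a hit.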